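What sits at the reacting atoms? The reaction as drawn is `[CH3:5][OH:4].C/[N:2]=[CH:6]/CCc1ccccc1>>[CH2:5]=[O:4].C[NH:2][CH2:6]CCc1ccccc1`. As drawn, from left to right, this step is an uncatalysed transfer of two hydrogens from an alcohol to an imine.

What does each molecule bring? The alcohol is methanol, `[CH3:5][OH:4]`: C5 carries three hydrogens, H5 among them, and is bonded to O4, which carries H4. In the imine, `C/[N:2]=[CH:6]/CCc1ccccc1`, N2 bears a methyl group and is double-bonded to C6. C6 bears one hydrogen and a chain of two methylene groups that ends in a phenyl ring.

What happens at the carbon atoms? H5 passes from C5 to C6: H5-C5 breaks and H5-C6 forms.

What happens at the oxygen and the nitrogen? H4 passes from O4 to N2: O4-H4 breaks and H4-N2 forms.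

What becomes of the bonds between the heavy reacting atoms? C5-O4 rises to a double bond, and C6-N2 drops to a single bond.

What stands on the right? One product is formaldehyde, `[CH2:5]=[O:4]`, in which C5 keeps two hydrogens. The other is the secondary amine `C[NH:2][CH2:6]CCc1ccccc1`, in which N2 carries the methyl group, the former H4 and C6, and C6 is now a methylene carbon.

One level serves throughout, B3LYP-D3(BJ)/def2-SVP, and the energies are electronic; the structures are the gas-phase ones throughout, and a solvent model is laid on them in single-point calculations; barriers are heights above the separated molecules. The barrier of this step is 18.4 kcal/mol in the gas phase, 19.4 kcal/mol in a conductor-like polarizable continuum model of acetonitrile, and the shift is +1.0 kcal/mol. Among the steps counted for the class, 167 in all, the barrier shifts by a median of +1.3 kcal/mol, in eight of ten steps by +0.6 kcal/mol to +1.9 kcal/mol; this step is one of the counted; it lies within that span. If a further step of this class is in question, the barrier in the gas phase plus 1.3 kcal/mol serves as the estimate of the one in the conductor-like model of acetonitrile, the margin being 0.7 kcal/mol, the span's greatest distance from the median; what the margin covers is the shift's spread among the counted steps, not a model's error; with 0.7 kcal/mol of margin on 1.3 kcal/mol, eight cases of ten share the sign of the shift, while its size runs from +0.6 kcal/mol to +1.9 kcal/mol. Worked through for this step, 18.4 kcal/mol plus 1.3 kcal/mol equals 19.7 kcal/mol; computed in the conductor-like model of acetonitrile, the barrier is 19.4 kcal/mol; the gap, 0.3 kcal/mol, lies inside the margin; the barrier in the gas phase, left as it is, lies 1.0 kcal/mol from the value computed in the conductor-like model of acetonitrile. With the geometries unchanged, a better level, ωB97M-V/def2-TZVP, gives this step a gas-phase barrier of 28.8 kcal/mol.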